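`C[C@@H:7]1[CH2:8][C:1](CC#N)=[N:4]1>>C/[CH:7]=[N:4]/[C:1](CC#N)=[CH2:8]`

`C[Si](C)(C)[C:1]1=[N:4][C@@H:7](C)[CH2:8]1>>C[Si](C)(C)[C:1](=[CH2:8])/[N:4]=[CH:7]/C`

One class holds both reactions shown: taken from left to right as drawn, either one is a four-electron ring opening of a 1-azetine.

Both reactions have the same four-membered ring on the left-hand side, built from C1, N4, C7 and C8, with a double bond between C1 and N4 and a methyl group on C7. On the right-hand side of each stands an open chain, with N4 between C1 and C7 and with C8 as a terminal methylene carbon on C1. In both reactions, C8-C7 breaks and the ring is gone. C8-C1 rises to a double bond, N4-C7 rises to a double bond, and C1-N4 drops to a single bond. The one group changed is the substituent on C1: a cyanomethyl group in the cyanomethyl member, a trimethylsilyl group in the trimethylsilyl member. On both sides of each reaction, this group sits directly on C1, an atom whose bonds change.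

Structures are not part of the comparison: reactants and products are those of B3LYP-D3(BJ)/def2-SVP, and so are the harmonic frequencies; two reaction energies within 1.0 kcal/mol of each other are too close to call; otherwise the more negative one is named as the lower; what is compared throughout is the reaction energy at B3LYP-D3(BJ)/def2-SVP in the gas phase; either member's reaction energy is a difference between the reactant and the product, each at its lowest located minimum: right-hand side less left-hand side; a molecule's zero-point-corrected energy takes in, beside the electronic energy, the energy that its harmonic vibrations keep at absolute zero.

The reaction energies in electronic energy are -7.5 kcal/mol (the cyanomethyl member) and -10.1 kcal/mol (the trimethylsilyl member), so that the trimethylsilyl member lies 2.6 kcal/mol lower.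

In the zero-point-corrected energy the reaction energy of the cyanomethyl member is -8.6 kcal/mol and that of the trimethylsilyl member -11.1 kcal/mol; the difference comes to 2.5 kcal/mol, and the lower value belongs to the trimethylsilyl member.

The difference, the trimethylsilyl member's reaction energy less the cyanomethyl member's, is itself a reaction energy: that of a formal exchange, the trimethylsilyl member's reaction run forwards and the cyanomethyl member's run backwards.

From electronic energy to the zero-point-corrected energy, -1.1 kcal/mol is the shift of the cyanomethyl member's reaction energy and -1.0 kcal/mol that of the trimethylsilyl member's; with its sign, the difference is -2.6 kcal/mol before and -2.5 kcal/mol after the change, 0.1 kcal/mol apart.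

For this class the count runs over 313 pairs, which draw on 264 reactions: a reaction energy shifts by 0.9 kcal/mol in the median, a difference by 0.2 kcal/mol (sizes only); eight in ten differences change by 0.3 kcal/mol at most; a lower member can be named in electronic energy in 232 pairs: in the zero-point-corrected energy the same member is lower in 228, the other in none, and the call is too close in 4; this pair is part of that count.

For one more pair from the class, take the difference in the zero-point-corrected energy to be its value in electronic energy: within 0.3 kcal/mol of that value eight times out of ten; of the 232 ranked pairs the ranking survives in 228; for a single reaction energy the median shift is 0.9 kcal/mol, two times the difference's 0.2 kcal/mol or more; agreement between the two settings is counted; the accuracy of the harmonic treatment is a separate matter.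

Carried over unchanged, this pair's difference would be off by 0.1 kcal/mol, within the 0.3 kcal/mol allowed; and the trimethylsilyl member keeps the lower reaction energy from electronic energy to the zero-point-corrected energy.

How often such an estimate holds was counted on some computed cases of the class; for further cases it may hold less often.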